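Let us stand at the board and start with what has to give way. Two bonds have to break in `N#Cc1cccc([N:3]2[CH2:8][CH2:6][C:4]2=O)c1>>N#Cc1cccc([N:3]=[C:4]=O)c1.[CH2:8]=[CH2:6]`: C6-C4 and C8-N3. Two others change their order: C6-C8 rises to a double bond, and N3-C4 rises to a double bond. Nothing on this list joins two atoms that were unconnected on the left.

The step drawn here, read from left to right, is a [2+2] cycloreversion of a beta-lactam to an alkene and an isocyanate.

We read the left side slowly. The reactant `N#Cc1cccc([N:3]2[CH2:8][CH2:6][C:4]2=O)c1` holds a four-membered ring. Walking round it, we go from N3 to C4, from C4 to C6, from C6 to C8, and from C8 back to N3. C4 carries the carbonyl oxygen, C6 and C8 are the two methylene groups, and N3 carries the benzene ring, whose cyano group stands meta to it. The two bonds that break lie opposite each other in the ring.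

Now the right side. In `N#Cc1cccc([N:3]=[C:4]=O)c1` we find N3 and C4 with the oxygen on C4, and `[CH2:8]=[CH2:6]` holds C6 and C8 on their own. So the four ring atoms part into two pairs, N3 with C4 and C6 with C8, and each pair stays bonded. The benzene ring and the cyano group stand on the same atoms on both sides and appear on no list of changes.

That leaves us with questions the drawing cannot settle. How high is the climb? Where on the path does the transition state stand? And do C6-C4 and C8-N3 change together, or one after the other?

We fix two conventions. What follows is electronic energy at B3LYP-D3(BJ)/def2-SVP in the gas phase wherever nothing else is named, with each barrier counted from the minimum at the reactant end of the path. By bond order is meant the Wiberg bond order in the IAO basis, by charge the IAO charge.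

Now we walk along the path from the reactant end, with our eyes on the two ring bonds that break, on their distances and on the bond orders beside them. We halt the ring at one spot: 4% into the stretch of the path in which the bonds change, the electronic energy at B3LYP-D3(BJ)/def2-SVP in the gas phase stands at 23.6 kcal/mol above the minimum at the reactant end of the path; C6-C4 is 1.53 Å long (bond order 0.93), C8-N3 is 1.74 Å long (0.87).

We keep the same two ring bonds in view and move on along the stretch, looking at each distance and each bond order against the spot we have just left. Then we halt again: 49% into that stretch the energy stands at 51.9 kcal/mol; C6-C4 is 1.69 Å long (bond order 0.74), C8-N3 is 2.17 Å long (0.49). At 49% of that stretch the path is not yet at its end: the energy there lies 34.2 kcal/mol above the minimum at the product end of the path. The step carries a 17.7 kcal/mol reaction energy in electronic energy between the minima at the two ends of the path at B3LYP-D3(BJ)/def2-SVP in the gas phase.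

Where, then, does the transition state stand on this path? The transition state lies at 67% of the stretch of the path in which the bonds change. Judged by how far the bond changes have come, the transition state is late.

And how high is it? In the calculation the climb comes out as a 57.9 kcal/mol barrier in electronic energy above the minimum at the reactant end of the path at B3LYP-D3(BJ)/def2-SVP in the gas phase. Beside it stands a 60.1 kcal/mol barrier in electronic energy above the minimum at the reactant end of the path at ωB97M-V/def2-TZVP//B3LYP-D3(BJ)/def2-SVP in the gas phase.

That leaves the two ring bonds that break. Do they go together, or one after the other? Along the path C8-N3 changes before C6-C4. We can place each of them on the stretch: C8-N3 is half changed at 49% of the stretch of the path in which the bonds change, and C6-C4 is half changed at 66% of that stretch. Looking at the saddle point itself, at the transition state, C8-N3 is further along than C6-C4. Along the path the bonds change in one stage.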